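The bonds to be made and changed carry their atom labels in the reaction as drawn, `C/[N:3]=[N+:6](\C)[N-:4]C(=O)C(F)(F)F.N#CC[CH:5]=[CH2:1]>>C[N:3]1[N:6](C)[N:4](C(=O)C(F)(F)F)[CH2:1][C@H:5]1CC#N`. As drawn, from left to right, this step is a 1,3-dipolar cycloaddition of an azimine to an alkene. Two bonds form, N3-C5 and N4-C1. N3-N6 drops to a single bond, and C5-C1 drops to a single bond; the product holds every atom of both reactants. The azimine `C/[N:3]=[N+:6](\C)[N-:4]C(=O)C(F)(F)F` is an open chain of three nitrogens, N3, N6 and N4, with N6 as the central atom. N3 stands at one end of the chain: it bears a methyl group, has no formal charge and is doubly bonded to N6. N6 bears the second methyl group and a formal positive charge, and it is singly bonded to N4. N4 stands at the other end: it bears a formal negative charge and a trifluoroacetyl group, whose carbonyl carbon also holds the carbonyl oxygen and a trifluoromethyl group. The two new bonds therefore start from the ends of the chain, and N6 takes no new bond. The alkene `[CH2:1]=[CH:5]CC#N` has a terminal double bond between C5 and C1. C1 is the methylene end, with two hydrogens. C5 bears one hydrogen and a cyanomethyl group, a methylene carbon that links the alkene to the cyano group. As drawn, N3 bonds to the substituted carbon C5, and N4 bonds to the methylene end C1. The methyl groups, the trifluoroacetyl group and the cyano group keep their own bonds unchanged. New in the product `C[N:3]1[C@H:5](CC#N)[CH2:1][N:4](C(=O)C(F)(F)F)[N:6]1C` is a five-membered ring of three nitrogens and two carbons, neutral at every atom; C5 is a stereocentre as drawn. The geometries come from B3LYP-D3(BJ)/def2-SVP; the barriers, electronic energies in the gas phase, count from the separated molecules. The transition state computed for this step is the endo one. This step's barrier is 4.5 kcal/mol at B3LYP-D3(BJ)/def2-SVP and 14.0 kcal/mol at ωB97M-V/def2-TZVP: it moves by +9.5 kcal/mol. Among the 154 steps of its class computed alike the median move is +7.6 kcal/mol; between +5.4 kcal/mol and +9.5 kcal/mol lie eight of ten: this step lies at the upper edge of that span. A next step of this class computed alike: its barrier at B3LYP-D3(BJ)/def2-SVP plus the class's median, give or take 2.2 kcal/mol, is what to expect at ωB97M-V/def2-TZVP: it held in eight of ten or more of these steps. On this step itself 4.5 kcal/mol with the median added gives 12.1 kcal/mol, 1.9 kcal/mol from the 14.0 kcal/mol at ωB97M-V/def2-TZVP: within that allowance.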